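`c1c2[nH][c:2](C(=O)O)[c:6](c2c(cc1Cl)Cl)[N:4]([CH3:1])[C:7](=[O:3])[C:5](O)=O`

I begin at the acid group on C5. C5 is bonded to C7, and C7 carries O3. C7 is bonded to N4. N4 also holds the methyl group C1 and the indole carbon C6. C6 sits beside C2, which bears the second carboxyl group. Chlorines sit on the benzene ring of the indole. The moving part is C7-N4. The step is a rotation about the bond from carbon to nitrogen in an N-aryl amide. The side of O3 is held by C6 in the form it leaves and by C1 in the form it reaches. Both geometries and energies rest on the neural network potential OrbMol v2.

The forecaster saw an amide bond with partial double character in C7-N4, and reasoned that turning it broke the overlap between the nitrogen lone pair and the carbonyl. That lone pair was already partly shared with the electron-poor indole ring, and the crowding on nitrogen weakened the amide further, while the acid-bearing C5 pulled the other way by making C7 more electrophilic. The forecaster took these effects to cancel roughly, leaving a barrier a little below that of a simple tertiary amide. For the end points, the forecaster reasoned that tertiary anilides tend to put the methyl beside oxygen, which favoured the end form, but judged that a hydrogen bond from the ring's carboxyl hydroxyl to O3 in the starting form outweighed this in the gas phase. A substitute contact between the acid groups in the end form kept the gap small, and the forecaster committed to the end lying slightly higher. At the saddle, the forecaster pictured nitrogen pyramidalizing and losing its donation, which stretched C7-N4 well beyond its starting length.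

Now I turn to the calculation. Energies are gas-phase electronic energy, measured from the starting form. I find a climb of 19.9 kcal/mol to the saddle point. One initial conformer lies behind the barrier. The guess of 15.0 kcal/mol for the barrier came out 4.9 kcal/mol too low. The end lies 2.5 kcal/mol below the start. That leaves 22.4 kcal/mol for the reverse step. The guess for the end minus the start, 1.5 kcal/mol, ended up 4.0 kcal/mol too high. The potential was trained to match ωB97M-V in def2-TZVPD.

I go through the geometry next. C7-N4 is 1.36 Å in the form it leaves, 1.43 Å at the saddle and 1.36 Å in the form it reaches. The guess of 1.45 Å for the axis at the saddle point came out 0.02 Å too long. The dihedral angle O3-C7-N4-C1 moves from about 180° in the form it leaves to 69° in the transition state and to about 0° in the form it reaches. The torsion angle O3-C7-N4-C6 is about 0° in the form it leaves, -74° in the transition structure and about -170° in the form it reaches. At the transition state both groups on N4 lean toward O3, one on each face of the carbonyl plane. At the transition state the angle sum at N4 comes to about 350°; it is 360° in the form it leaves and 359° in the form it reaches.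

Then I check the neighbours. C7-O3 goes from 1.21 Å through 1.19 Å in the transition structure to 1.21 Å. C7-C5 runs from 1.53 Å in the form it leaves to 1.52 Å at the saddle point and to 1.54 Å in the form it reaches. C7-C5 turns as well on the way. N4-C6 turns as well on the way. The twist about N4-C6 (zero when flat) reads about 65° at the transition state, against about 85° in the form it leaves and about 75° in the form it reaches. A last item remains. Only one of the two ways over the top was followed.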